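Seeing `CC(=O)OC[C:5](=O)[O:6]/[C:4](C)=[CH:2]\[C:9](C(F)(F)F)=[O:7]>>CC(=O)OC[C:5](=O)[O:7]/[C:9](C(F)(F)F)=[CH:2]\[C:4](C)=[O:6]`, the forecaster thought of an acyl group walking from one oxygen of a conjugated skeleton to the other.

As drawn, from left to right, this step is a 1,5-shift of an acyl group between the two oxygens of an enol ester of a 1,3-dicarbonyl compound.

What has to change in the drawing? O7-C5 forms and O6-C5 breaks in the same step. C9-C2 rises to a double bond and C2-C4 drops to a single bond. C4-O6 rises to a double bond, and O7-C9 drops to a single bond. The trifluoromethyl group stands on C9 throughout, and the methyl group stands on C4.

Which end of the step should lie lower? The forecaster reasoned that the trifluoromethyl group should leave the carbonyl on C9 electron-poor and unhappy. A ketone on C4 beside the methyl group would be far more comfortable, so the step was expected to run downhill. The forecaster judged that the enol oxygen on C9 in the product should gain from the inductive pull of the trifluoromethyl group.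

What should the saddle point look like? The forecaster inferred an early transition state from that downhill slope. The breaking bond O6-C5 should be stretched only modestly, while the forming bond O7-C5 should be somewhat longer.

What should the crossing cost? The forecaster argued that the price should lie in turning C5 roughly tetrahedral while two partial bonds are held. It reasoned that the conjugated enol framework should keep the atoms aligned and ease that price.

Now for the energy of the step. What follows is electronic energy at B3LYP-D3(BJ)/def2-TZVP on geometries from B3LYP-D3(BJ)/def2-SVP in the gas phase wherever nothing else is named, with each barrier counted from the minimum at the reactant end of the path. The calculation locates a saddle point with a single imaginary frequency of 344i cm-1. The climb to it is a barrier in electronic energy above the minimum at the reactant end of the path at B3LYP-D3(BJ)/def2-TZVP//B3LYP-D3(BJ)/def2-SVP in the gas phase that comes to 13.9 kcal/mol. The blind forecast of 27.0 kcal/mol for the barrier in electronic energy above the minimum at the reactant end of the path at B3LYP-D3(BJ)/def2-TZVP//B3LYP-D3(BJ)/def2-SVP in the gas phase lies 13.1 kcal/mol over the calculated value. The two ends of the path are separated by a reaction energy of -0.3 kcal/mol in electronic energy between the minima at the two ends of the path at B3LYP-D3(BJ)/def2-TZVP//B3LYP-D3(BJ)/def2-SVP in the gas phase.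

How long are the two bonds at C5 on the saddle point? The optimised structures have O6-C5 at 1.38 Å at the reactant end of the path and O6-C5 at 1.75 Å at the transition state. The forecast of 1.88 Å for O6-C5 is 0.13 Å longer than the calculated value and counts as a hit.

The new bond comes next, on the other side of C5. Here the computed path has O7-C5 at 1.39 Å at the product end of the path and O7-C5 at 1.77 Å at the transition state. The forecast of 2.02 Å for O7-C5 is 0.25 Å longer than the calculated value. O7-C5 at the transition state, 1.77 Å, and O6-C5, 1.75 Å, are about the same.

What does the motion across the saddle point consist of? Of the stretching of the two forming and breaking bonds in the imaginary mode, O7-C5 makes up 47%. Of the stretching of the two forming and breaking bonds in the imaginary mode, O6-C5 makes up 53%.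

How far along the path does the transition state stand? The bond orders are of Wiberg's kind, in the IAO basis and the charges are IAO charges, at B3LYP-D3(BJ)/def2-SVP. At C5 the calculation has a bond order of 0.45 for O7-C5 at the transition state and a bond order of 0.47 for O6-C5. Along the carbon skeleton it has a bond order of 1.43 for C9-C2 and a bond order of 1.28 for C2-C4. The two remaining carbon-oxygen bonds carry a bond order of 1.46 for C4-O6 and a bond order of 1.39 for O7-C9. O7-C5 has covered 46% of the way to its product bond order, and O6-C5 has covered 53% of the way to its product bond order. The two forming and breaking bonds have made 50% of their change in bond order on average, with a synchronicity of 0.93 at the transition state. The blind forecast that the transition state would be early does not hold: this is a central transition state.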